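Exam question: for the step `C1CC1[N+:9](=[CH2:4])[O-:6].FC(F)(F)[CH:3]=[CH2:1]>>FC(F)(F)[C@H:3]1[CH2:4][N:9](C2CC2)[O:6][CH2:1]1`, how high is the barrier, and how far does that number differ from level to level on the same optimised structures?

Two bonds have to be made, C4-C3 and O6-C1. C4-N9 drops to a single bond, and C3-C1 drops to a single bond. C3 carries the trifluoromethyl group and N9 carries the cyclopropyl group, and the two new bonds close a ring through N9 and O6. As drawn, from left to right, this step is a 1,3-dipolar cycloaddition of a nitrone to an alkene.

The saddle point and the minima on both sides were optimised at B3LYP-D3(BJ)/def2-SVP. At the saddle point the reacting atoms form a ring of five atoms, and the transition state is exo. Every further level is a single point on these structures. Two questions are open. What barrier belongs to the level of the geometry itself, and what does each single point give on the same structures?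

What follows is electronic energy at B3LYP-D3(BJ)/def2-SVP in the gas phase, with each barrier counted from the separated molecules, wherever nothing else is named. The saddle point lies at a 4.9 kcal/mol barrier in electronic energy above the separated molecules at B3LYP-D3(BJ)/def2-SVP in the gas phase. For the whole step the calculation gives a reaction energy of -33.7 kcal/mol in electronic energy between the separate, relaxed molecules of the two sides at B3LYP-D3(BJ)/def2-SVP in the gas phase.

The first two single points keep the functional of the geometry and change the basis set. One of them yields a 4.4 kcal/mol barrier in electronic energy above the separated molecules at B3LYP-D3(BJ)/6-31G(d)//B3LYP-D3(BJ)/def2-SVP in the gas phase. Its value for the whole step is a reaction energy of -35.6 kcal/mol in electronic energy between the separate, relaxed molecules of the two sides at B3LYP-D3(BJ)/6-31G(d)//B3LYP-D3(BJ)/def2-SVP in the gas phase. Set against B3LYP-D3(BJ)/def2-SVP, B3LYP-D3(BJ)/6-31G(d)//B3LYP-D3(BJ)/def2-SVP moves the barrier, counted from the separated molecules, by 0.5 kcal/mol: the two values count as about the same; both barriers are in electronic energy in the gas phase.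

The other basis set brings a 10.1 kcal/mol barrier in electronic energy above the separated molecules at B3LYP-D3(BJ)/def2-TZVP//B3LYP-D3(BJ)/def2-SVP in the gas phase. The step as a whole comes to a reaction energy of -26.5 kcal/mol in electronic energy between the separate, relaxed molecules of the two sides at B3LYP-D3(BJ)/def2-TZVP//B3LYP-D3(BJ)/def2-SVP in the gas phase. Set against B3LYP-D3(BJ)/def2-SVP, B3LYP-D3(BJ)/def2-TZVP//B3LYP-D3(BJ)/def2-SVP raises the barrier, counted from the separated molecules, by 5.2 kcal/mol; both barriers are in electronic energy in the gas phase.

Now the functional changes, and the same two basis sets are taken in turn. The first single point of this pair has a 5.6 kcal/mol barrier in electronic energy above the separated molecules at M06-2X/6-31G(d)//B3LYP-D3(BJ)/def2-SVP in the gas phase. Beside it stands a reaction energy of -43.4 kcal/mol in electronic energy between the separate, relaxed molecules of the two sides at M06-2X/6-31G(d)//B3LYP-D3(BJ)/def2-SVP in the gas phase. Set against B3LYP-D3(BJ)/def2-SVP, M06-2X/6-31G(d)//B3LYP-D3(BJ)/def2-SVP moves the barrier, counted from the separated molecules, by 0.7 kcal/mol: the two values count as about the same; both barriers are in electronic energy in the gas phase.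

The second of the pair has a 10.5 kcal/mol barrier in electronic energy above the separated molecules at M06-2X/def2-TZVP//B3LYP-D3(BJ)/def2-SVP in the gas phase. For the whole step it gives a reaction energy of -35.7 kcal/mol in electronic energy between the separate, relaxed molecules of the two sides at M06-2X/def2-TZVP//B3LYP-D3(BJ)/def2-SVP in the gas phase. Set against B3LYP-D3(BJ)/def2-SVP, M06-2X/def2-TZVP//B3LYP-D3(BJ)/def2-SVP raises the barrier, counted from the separated molecules, by 5.6 kcal/mol; both barriers are in electronic energy in the gas phase.

One further functional remains, this time with the basis set of the geometry. The saddle point there stands at a 6.8 kcal/mol barrier in electronic energy above the separated molecules at ωB97X-D/def2-SVP//B3LYP-D3(BJ)/def2-SVP in the gas phase. The two sides of the step are separated by a reaction energy of -40.8 kcal/mol in electronic energy between the separate, relaxed molecules of the two sides at ωB97X-D/def2-SVP//B3LYP-D3(BJ)/def2-SVP in the gas phase. Set against B3LYP-D3(BJ)/def2-SVP, ωB97X-D/def2-SVP//B3LYP-D3(BJ)/def2-SVP raises the barrier, counted from the separated molecules, by 1.9 kcal/mol; both barriers are in electronic energy in the gas phase.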